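Which bonds have to be made and which broken, by atom label, to get across `N#CC[C:4]#[N+:6][S-:7].C[C:2](C)=[N:1]C(F)(F)F>>C[C:2]1(C)[C:4](CC#N)=[N:6][S:7][N:1]1C(F)(F)F`?

The step drawn here, read from left to right, is a 1,3-dipolar cycloaddition of a nitrile sulfide to an imine. This way round is one of two ways in which these two partners could add; calculation alone does not settle which way such partners take in an experiment.

On the left, the nitrile sulfide is a short chain: a cyano group, a methylene carbon, then C4, which is triple-bonded to N6, and N6 is bonded to S7. As drawn, N6 bears a formal positive charge and S7 a formal negative charge. The imine has C2 double-bonded to N1; C2 carries two methyl groups, and N1 carries a trifluoromethyl group. On the right stands a single molecule built on a five-membered ring of C2, C4, N6, S7 and N1. C4-C2 forms, joining the carbon that bears the cyanomethyl group to the carbon that bears the two methyl groups. S7-N1 forms and closes the ring. No bond is drawn as broken outright: C4-N6 drops to a double bond, and C2-N1 drops to a single bond. The formal charges on N6 and S7 are gone in the product. The ring carbon C2 now has four single bonds: two to its methyl groups, one to C4 and one to N1.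

Electronic energies in the gas phase are used throughout; a reaction energy is the difference between the separate, relaxed molecules of the two sides; the two levels differ in how the energy is computed, not in the structures: the geometries are those of B3LYP-D3(BJ)/def2-SVP. This step's reaction energy reads -31.0 kcal/mol at B3LYP-D3(BJ)/def2-SVP and -27.4 kcal/mol at B3LYP-D3(BJ)/def2-TZVP; that is a shift of +3.6 kcal/mol. For this class (71 counted steps), the same change of level shifts the reaction energy by +5.2 kcal/mol in the median, by +3.8 kcal/mol to +6.6 kcal/mol in eight of ten; this step is not among those counted; it lies under that span. With a further step of this class in hand, the estimate of the reaction energy at B3LYP-D3(BJ)/def2-TZVP is the value at B3LYP-D3(BJ)/def2-SVP plus 5.2 kcal/mol, give or take 1.4 kcal/mol (how far that span reaches from its median); the margin tells how well the one level can stand in for the other in this class, not how accurate either is. Worked on this step, -31.0 kcal/mol plus 5.2 kcal/mol makes -25.8 kcal/mol, where B3LYP-D3(BJ)/def2-TZVP gives -27.4 kcal/mol, a gap of 1.6 kcal/mol, outside the margin; taken over unchanged, the value at B3LYP-D3(BJ)/def2-SVP would lie 3.6 kcal/mol from the one at B3LYP-D3(BJ)/def2-TZVP. With the geometries unchanged, a better level, ωB97M-V/def2-TZVP, gives this step a reaction energy of -39.8 kcal/mol.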